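`C[c:10]1[n:1][n:5][cH:11][n:9][n:6]1.CN(C)C(=O)[C:4](C)=[CH2:8]>>CN(C)C(=O)[C@@:4]1(C)[C@@H:11]2[N:5]=[N:1][C@@:10](C)([N:6]=[N:9]2)[CH2:8]1`

`C[c:10]1[n:1][n:5][cH:11][n:9][n:6]1.C[C:4](C)=[CH2:8]>>C[C@:10]12[N:1]=[N:5][C@H:11]([N:9]=[N:6]1)[C:4](C)(C)[CH2:8]2`

As drawn, from left to right, either reaction is a Diels-Alder reaction of an azine with an alkene or allene.

The single change between the two structures is one group on C4 of the alkene: the dimethylcarbamoyl member carries a dimethylcarbamoyl group there, the methyl member a methyl group. In both members C4 also bears an unvaried methyl group, and C8, the other alkene carbon, is a methylene end. The alkene of the dimethylcarbamoyl member is an amide with its carbonyl carbon bonded to C4; that of the methyl member is isobutene. The azine is the same in both reactions: a methyl-substituted tetrazine, a six-membered ring running C10, N1, N5, C11, N9, N6, with a methyl group on C10 and a hydrogen on C11. In each reaction two bonds form, C10-C8 and C11-C4, and no bond breaks. C8-C4 drops to a single bond. In the ring, C10-N1, C10-N6, N5-C11 and N9-C11 drop to single bonds, while N1-N5 and N6-N9 rise to double bonds. The changed group sits directly on a reacting atom, C4, which gains a bond to C11. Each product is bicyclic, with C10 and C11 as bridgeheads linked by three two-atom bridges: N1-N5, N6-N9 and C8-C4. The methyl group stays on C10 and the hydrogen on C11.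

The geometries come from the gas phase for both media; two barriers that lie 1.0 kcal/mol or less apart count as too close to call; the barriers are given in electronic energy, all of them at B3LYP-D3(BJ)/def2-SVP; the two barriers have the same kind of zero: the separated molecules. The dimethylcarbamoyl member comes to a barrier of 12.8 kcal/mol in the gas phase, the methyl member to one of 9.8 kcal/mol; the gap is 3.0 kcal/mol, and the lower barrier is the methyl member's. The barriers in a conductor-like polarizable continuum model of toluene are 12.8 kcal/mol for the dimethylcarbamoyl member and 9.4 kcal/mol for the methyl member, a gap of 3.4 kcal/mol with the methyl member as the lower. The barriers move by 0.0 kcal/mol for the dimethylcarbamoyl member and by -0.4 kcal/mol for the methyl member between the gas phase and the conductor-like model of toluene: the gap (the methyl member's barrier less the dimethylcarbamoyl member's) goes from -3.0 kcal/mol to -3.4 kcal/mol and so moves by 0.4 kcal/mol. Taking the counted pairs of the class together, 406 pairs of 314 reactions, a gap moves by 0.3 kcal/mol in the median where a barrier moves by 0.5 kcal/mol (sizes alone), and by 0.7 kcal/mol or less in eight pairs of ten; where the gap is called in the gas phase, in 254 pairs, the order holds in the conductor-like model of toluene in 222, turns in none and is too close to call in 32; the count takes in this pair too. With a further pair of the class in view, the estimate of the gap in the conductor-like model of toluene is the gap in the gas phase, to within 0.7 kcal/mol in eight cases of ten; the barriers themselves move somewhat further: 0.5 kcal/mol in the median against 0.3 kcal/mol, less than twice as far; none of these numbers says how accurate the continuum model is. The gap of this pair moves by 0.4 kcal/mol, which lies within the 0.7 kcal/mol that covers eight cases of ten; the methyl member has the lower barrier in the gas phase and in the conductor-like model of toluene alike: the order holds.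

How often such an estimate holds was counted on some computed cases of the class; for further cases it may hold less often.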